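Two bonds have to break in `C/C(C(=O)N(C)C)=[C:2]1/[CH2:6][C:7](=O)[O:1]1>>CC(C(=O)N(C)C)=[C:2]=[CH2:6].O=[C:7]=[O:1]`: C6-C7 and O1-C2, and no bond forms between atoms that start apart. As drawn, from left to right, this step is a loss of carbon dioxide from a 4-alkylidene beta-lactone to an allene.

What does the reactant hold at these atoms? In `C/C(C(=O)N(C)C)=[C:2]1/[CH2:6][C:7](=O)[O:1]1`, O1, C2, C6 and C7 make up a four-membered ring. C7 is the carbonyl carbon of the lactone, bonded to its carbonyl oxygen, to the ring oxygen O1 and to C6. C6 is a methylene carbon with two hydrogens, and it links C7 to C2. C2 is bonded to O1 and C6, and outside the ring it carries a double bond to a carbon that bears a methyl group and the dimethylamide group.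

What stands on the product side? C6-C2 rises to a double bond in `CC(C(=O)N(C)C)=[C:2]=[CH2:6]`, the allene, where C2 stands between two double bonds and C6 is the methylene end. C7-O1 rises to a double bond in `O=[C:7]=[O:1]`, the carbon dioxide, whose carbon C7 holds O1 and the former carbonyl oxygen.

The structures are the gas-phase ones throughout, and a solvent model is laid on them in single-point calculations; every barrier here is an electronic energy at B3LYP-D3(BJ)/def2-SVP; as its zero a barrier has the reactant at its lowest located minimum.

For this step the calculation gives a barrier of 45.6 kcal/mol in the gas phase and of 43.1 kcal/mol in a conductor-like polarizable continuum model of acetonitrile, a shift of -2.5 kcal/mol with the change of medium.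

Looking at all 60 counted steps of this class, the barrier shifts by a median of -2.1 kcal/mol, in eight of ten steps by -3.6 kcal/mol to -0.5 kcal/mol; this step is one of the counted; it lies within that span.

If a further step of this class is in question, take 2.1 kcal/mol off the value in the gas phase, and the result estimates that step's barrier in the conductor-like model of acetonitrile; that estimate has a margin of 1.6 kcal/mol (so far does the span reach from its median); the margin takes up the spread of the shift: how near a continuum model comes to a real solvent is another matter; at 1.6 kcal/mol the margin is over half of the median's 2.1 kcal/mol: the rule says which way the barrier shifts rather than how far.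

Taking this step as the case, 45.6 kcal/mol less 2.1 kcal/mol is 43.5 kcal/mol; the calculation in the conductor-like model of acetonitrile gives 43.1 kcal/mol, and that leaves 0.4 kcal/mol, inside the margin; had nothing been taken off, 2.5 kcal/mol would lie between the two.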